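`C[N:8]=[N+:4]=[N-:9].CC(=O)N(C)C[C:3]#[CH:5]`

Two bonds have to be made, N8-C5 and N9-C3, and the reaction as drawn is `C[N:8]=[N+:4]=[N-:9].CC(=O)N(C)C[C:3]#[CH:5]>>CC(=O)N(C)C[c:3]1[n:9][n:4][n:8](C)[cH:5]1`. The step drawn here, read from left to right, is a 1,3-dipolar cycloaddition of an azide to an alkyne. In the azide, N8 carries the methyl group, N4 is the central atom with the positive formal charge, and N9 is the terminal atom with the negative one. In the alkyne, C5 is the terminal carbon with its hydrogen, and C3 carries the methylene group that leads to an amide nitrogen, which also bears a methyl group and an acetyl group. The two new bonds join the ends of the azide to the ends of the triple bond, so a five-membered ring closes, made up of N8, N4, N9, C3 and C5. C5-C3 is drawn as a triple bond in the alkyne, N8-N4 and N4-N9 as double bonds in the azide; all three are drawn again in the product, inside the ring. In the product, the methyl group stands on N8, the methylene group on C3, and the hydrogen on C5.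

In what follows, unless something else is named, an energy here is an electronic energy at B3LYP-D3(BJ)/def2-SVP in the gas phase and a barrier is counted from the complex of the two partners. Likewise, by bond order is meant the Wiberg bond order in the IAO basis, by charge the IAO charge. Where on the path does the transition state lie? The transition state is reached at 30% of the stretch of the path in which the bonds change. The atoms to look at there are N8, C5, N9 and C3. 30% into the stretch of the path in which the bonds change, the electronic energy at B3LYP-D3(BJ)/def2-SVP in the gas phase stands at 17.7 kcal/mol above the complex of the two partners; N8-C5 is 2.18 Å long (bond order 0.28), N9-C3 is 2.20 Å long (0.28). How high is the barrier on the way to the new ring? The climb to that saddle point comes out as a 17.7 kcal/mol barrier at B3LYP-D3(BJ)/def2-SVP in the gas phase, in electronic energy, above the complex of the two partners. Beside it stands a 21.7 kcal/mol barrier at ωB97M-V/def2-TZVP//B3LYP-D3(BJ)/def2-SVP in the gas phase, in electronic energy, above the complex of the two partners. How far have the two forming bonds come at the transition state? At the transition state the two forming bonds stand, on average, at 22% of their change in bond order; under 40% counts as early and over 60% as late, so it is early; the per cent of the stretch measures something else, the place on the way. Do N8-C5 and N9-C3 change together or one after the other? Along the path N8-C5 and N9-C3 change together. Bond by bond, N8-C5 is half changed at 55% of the stretch of the path in which the bonds change, and N9-C3 is half changed at 56% of that stretch. The path runs in one stage.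

The bonds to look at here are N8-C5 and N9-C3. 76% into the stretch of the path in which the bonds change, the electronic energy at B3LYP-D3(BJ)/def2-SVP in the gas phase stands at 21.5 kcal/mol below the complex of the two partners; N8-C5 is 1.69 Å long (bond order 0.92), N9-C3 is 1.64 Å long (0.97). The path goes on beyond the point at 76% of that stretch: the energy there is still 50.4 kcal/mol above the minimum at the product end of the path. For the whole step the calculation gives a reaction energy of -71.9 kcal/mol at B3LYP-D3(BJ)/def2-SVP in the gas phase, in electronic energy, between the minima at the two ends of the path.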